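`C[Si](C)(C)C[N+:7]([CH-:4][C:3](C)=[CH2:1])=[CH2:6]>>C[Si](C)(C)C[N:7]1[CH:4]=[C:3](C)[CH2:1][CH2:6]1`

`C[C:3](=[CH2:1])[CH-:4][N+:7](c1ccc(C#N)cc1)=[CH2:6]>>C[C:3]1=[CH:4][N:7](c2ccc(C#N)cc2)[CH2:6][CH2:1]1`

Each of the two reactions drawn here, read from left to right, is a 1,5-electrocyclisation of a C-vinyl azomethine ylide.

In both reactions the reacting part of the molecule is the same open chain of five atoms. C1 is a terminal methylene carbon doubly bonded to C3, which carries a methyl group. C3 is joined to C4, a carbon with one hydrogen and a formal negative charge. C4 is joined to N7, a nitrogen with a formal positive charge, and N7 is doubly bonded to C6, a second methylene carbon. The two ends of the chain bond to each other: C6-C1 forms, and no bond breaks. In the same step C3-C1 drops to a single bond, N7-C6 drops to a single bond, and C4-C3 rises to a double bond. Both formal charges disappear. The one group that is changed stands on N7. The (trimethylsilyl)methyl member has there a methylene carbon linked to a silicon atom with three methyl groups. The 4-cyanophenyl member has a benzene ring bonded directly to N7, with a cyano group on the opposite ring carbon. N7 is a chain atom next to C6, one end of the new bond. Each product is a neutral five-membered ring containing one nitrogen. The changed group remains on that nitrogen.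

A gap is called only where it is larger than 1.0 kcal/mol; the zero of both barriers is the reactant at its lowest located minimum; the numbers compared are barriers at B3LYP-D3(BJ)/def2-SVP in the gas phase; both kinds of energy rest on the geometries computed at B3LYP-D3(BJ)/def2-SVP, and the harmonic frequencies are computed there too; 298.15 K and 1 atm, ideal gas, are the conditions of the free energies.

The (trimethylsilyl)methyl member comes to a barrier of 11.1 kcal/mol in electronic energy, the 4-cyanophenyl member to one of 7.4 kcal/mol: the 4-cyanophenyl member has the lower barrier, by 3.7 kcal/mol.

The barriers in free energy are 10.9 kcal/mol for the (trimethylsilyl)methyl member and 8.2 kcal/mol for the 4-cyanophenyl member; between the two lies a gap of 2.7 kcal/mol, the 4-cyanophenyl member being the lower.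

The (trimethylsilyl)methyl member's barrier moves by -0.2 kcal/mol from electronic energy to free energy, the 4-cyanophenyl member's by +0.8 kcal/mol; the gap between the two, counted as the 4-cyanophenyl member's barrier less the (trimethylsilyl)methyl member's, changes from -3.7 kcal/mol to -2.7 kcal/mol, by 1.0 kcal/mol.

Across 141 counted pairs of 99 reactions in this class, the same change of the kind of energy moves a barrier by 0.3 kcal/mol in the median and a pair's gap by 0.3 kcal/mol, sizes without sign; eight of ten gaps move by 0.5 kcal/mol or less; counted over the 72 pairs whose gap is called in electronic energy: the same order in free energy in 69, the other order in none, too close to call in 3; the count takes in this pair too.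

For a further pair of this class, carry the gap over from electronic energy to free energy unchanged and allow 0.5 kcal/mol, which covers eight cases of ten; the barriers themselves move no further in this class: 0.3 kcal/mol in the median against 0.3 kcal/mol; none of these numbers says how accurate the harmonic treatment is.

This pair's gap moves by 1.0 kcal/mol, beyond the allowance of 0.5 kcal/mol; the 4-cyanophenyl member has the lower barrier in electronic energy and in free energy alike: the order holds.

How often such an estimate holds was counted on some computed cases of the class; for further cases it may hold less often.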